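`C[Si](C)(C)[C:3](=[CH2:7])[CH2:6][O:1][S@@:9](C)=O`

Student: What does putting a trimethylsilyl group in place of an isopropyl group on C3 do to the barrier of this rearrangement?

Tutor: Let us begin with what the drawing shows. The trimethylsilyl member is `C[Si](C)(C)[C:3](=[CH2:7])[CH2:6][O:1][S@@:9](C)=O>>C[Si](C)(C)[C:3]([CH2:7][S@:9](C)(=O)=[O:1])=[CH2:6]`, and the isopropyl member starts from `CC(C)[C:3](=[CH2:7])[CH2:6][O:1][S@:9](C)=O`. In each, C6 carries O1, O1 is bonded to S9, and C7 is the methylene end of the double bond to C3. S9 also carries a methyl group and a second oxygen. C7-S9 forms and C6-O1 breaks. Meanwhile C3-C6 and O1-S9 each rise to a double bond and C7-C3 drops to a single bond. The group that varies sits on C3. Neither the forming nor the breaking bond touches C3, but C3 is bonded to both C6 and C7, so the group stands next to the two carbons that change partners.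

From the structures one would expect C3 to carry the reorganising π system of the allyl fragment. The forecaster reasoned that a plain alkyl group like isopropyl should help that fragment only weakly. The forecaster thought that the silicon-carbon bonds of a trimethylsilyl group could donate into the π system. It reasoned that low-lying antibonding orbitals on silicon could also accept density. A silyl group on a vinylic carbon should also loosen the attached double bond slightly and help the π bond to migrate. The forecaster expected the trimethylsilyl member to have the lower barrier by a narrow margin, since it thought the shift concerted and not strongly polar.

A word on the energies: what follows is electronic energy at ωB97M-V/def2-TZVP on geometries from B3LYP-D3(BJ)/def2-SVP in the gas phase wherever nothing else is named, with each barrier counted from the reactant at its lowest located minimum. On the order of the two members, the blind forecast that the trimethylsilyl member would have the lower barrier holds: the barrier in electronic energy above the reactant at its lowest located minimum at ωB97M-V/def2-TZVP//B3LYP-D3(BJ)/def2-SVP in the gas phase for the isopropyl member, 36.6 kcal/mol, is higher than that for the trimethylsilyl member, 34.6 kcal/mol. Set side by side, the barrier in electronic energy above the reactant at its lowest located minimum at ωB97M-V/def2-TZVP//B3LYP-D3(BJ)/def2-SVP in the gas phase of the isopropyl member lies 2.0 kcal/mol above that of the trimethylsilyl member. On the size of the gap, the blind forecast of 1.5 kcal/mol for the gap by which the trimethylsilyl member would lie below the other, both barriers taken in electronic energy above the reactant at its lowest located minimum at ωB97M-V/def2-TZVP//B3LYP-D3(BJ)/def2-SVP in the gas phase, came out 0.5 kcal/mol too small, which counts as a hit.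

Now the transition state of each member, taken one bond at a time. Bond orders are Wiberg bond orders in the IAO basis, at B3LYP-D3(BJ)/def2-SVP. The group stands on C3, and C3 is bonded to C7. The next bond to ask about is the forming one. C7-S9 at the transition state of the isopropyl member, 2.57 Å, is longer than that bond at the transition state of the trimethylsilyl member, 2.52 Å. The breaking bond comes into view as well, and the optimised structures show lengths of 2.52 Å for C7-S9 and 2.10 Å for C6-O1 at the transition state of the trimethylsilyl member, beside lengths of 2.57 Å for C7-S9 and 2.10 Å for C6-O1 at the transition state of the isopropyl member. On the remaining measures, the two members are about the same in the C6-O1 distance, the share of its change in bond order that C7-S9 has made and the share of its change in bond order that C6-O1 has made, all at the transition state. Inside each structure, at the transition state of the trimethylsilyl member, C6-O1 is further along than C7-S9, and at the transition state of the isopropyl member, C6-O1 is further along than C7-S9. As for the place on the path, the transition state is central in both members.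

The step ends in `C=C(CS(C)(=O)=O)[Si](C)(C)C` for the trimethylsilyl member and in `C=C(CS(C)(=O)=O)C(C)C` for the isopropyl member. The reaction energy in electronic energy between the separate, relaxed molecules of the two sides at ωB97M-V/def2-TZVP//B3LYP-D3(BJ)/def2-SVP in the gas phase for the trimethylsilyl member, -12.7 kcal/mol, and that for the isopropyl member, -13.2 kcal/mol, are about the same. A second pair of barriers closes the comparison: the barrier in electronic energy above the reactant at its lowest located minimum at B3LYP-D3(BJ)/def2-SVP in the gas phase for the trimethylsilyl member, 33.7 kcal/mol, is lower than that for the isopropyl member, 34.9 kcal/mol.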